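On seeing `CS[C:10]1=[C:9](C)[C@:4]2(C)[N:3]=[N:8][C@H:1]1[N:2]=[N:11]2>>CS[c:10]1[cH:1][n:8][n:3][c:4](C)[c:9]1C.[N:2]#[N:11]` the forecaster thought of the bridge that N2 and N11 make between C1 and C4. The step drawn here, read from left to right, is a retro-Diels-Alder loss of dinitrogen from the bicyclic adduct of an azine and an alkyne. C1 is bonded to N2, N8 and C10 and carries a hydrogen. C4 is bonded to N11, N3 and C9 and carries a methyl group. C9 bears a second methyl group and C10 bears the methylthio group. N2 and N11 are joined by a double bond in the reactant and by a triple bond in `[N:2]#[N:11]`. The other product, `CS[c:10]1[cH:1][n:8][n:3][c:4](C)[c:9]1C`, is a six-membered ring that keeps both methyl groups and the methylthio group. The bonds that break are C4-N11 and N2-C1.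

The forecaster reasoned that both fragments should gain enormously as those two bonds lengthen. It concluded that the step should be strongly exothermic. The forecaster inferred from this that the transition state should lie early. The forecaster expected the two breaking bonds to be only modestly stretched at that point. It reasoned that the methyl group on C4 should stabilize incipient positive or radical character at that carbon. It thought that the same methyl group should also push on that end. The forecaster therefore expected C4-N11 to stretch beyond N2-C1. The forecaster judged the barrier from the bicycle, the large driving force and the early transition state.

The calculation takes these questions in turn, beginning with the geometry. At the methyl-bearing bridgehead, the optimised structures have C4-N11 measuring 1.53 Å at the reactant end of the path and C4-N11 measuring 1.71 Å at the transition state. The forecast of 2.00 Å for C4-N11 turned out 0.29 Å too long. At the bridgehead with the hydrogen, the corresponding structures have N2-C1 measuring 1.51 Å at the reactant end of the path and N2-C1 measuring 1.68 Å at the transition state. The forecast of 1.95 Å for N2-C1 turned out 0.27 Å too long.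

The electronic side of the same geometry comes next. Bond orders are Wiberg bond orders in the IAO basis and charges are IAO charges, at B3LYP-D3(BJ)/def2-SVP. The saddle point carries a bond order of 0.67 for C4-N11 at the transition state and a bond order of 0.71 for N2-C1. How far have these two bonds travelled? C4-N11 has covered 26% of the way to its product bond order, and N2-C1 has covered 23% of the way to its product bond order. The two breaking bonds have made 24% of their change in bond order on average. The blind forecast that the transition state would be early holds: the transition state is early.

How does the pair of bonds move along the path? The path runs in one stage, and along the path C4-N11 and N2-C1 change together. At the transition state, C4-N11 and N2-C1 are about equally far along, with a synchronicity of 0.95 at the transition state as the calculation's figure for the pair.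

The remaining atoms have their own account. Around the ring, the calculation has a bond order of 1.04 for C4-N3 at the transition state, a bond order of 1.06 for C4-C9 and a bond order of 1.05 for C1-N8. The same ring also holds a bond order of 1.07 for C1-C10 and a bond order of 1.80 for N8-N3. Between the departing nitrogen atoms stands a bond order of 2.21 for N11-N2.

That leaves the energy of the step. The level is PBE0-D3(BJ)/def2-SVP//B3LYP-D3(BJ)/def2-SVP in the gas phase, the energies are given in enthalpy and a barrier is counted from the reactant at its lowest located minimum, unless something else is named. The overall balance is a reaction energy that comes to -53.1 kcal/mol between the separate, relaxed molecules of the two sides, in enthalpy at PBE0-D3(BJ)/def2-SVP//B3LYP-D3(BJ)/def2-SVP in the gas phase. The way to the saddle point presents a barrier that comes to 2.1 kcal/mol above the reactant at its lowest located minimum, in enthalpy at PBE0-D3(BJ)/def2-SVP//B3LYP-D3(BJ)/def2-SVP in the gas phase. The blind forecast of 8.0 kcal/mol for the barrier in enthalpy above the reactant at its lowest located minimum at PBE0-D3(BJ)/def2-SVP//B3LYP-D3(BJ)/def2-SVP in the gas phase turned out 5.9 kcal/mol too high. On the same geometries the more reliable ωB97M-V/def2-TZVP gives this step a reaction energy of -62.2 kcal/mol in enthalpy.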